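`COC(=O)[C:5]1=[C:8](N(C)C(C)=O)[C@@H:4]2O[C@H:7]1[CH:1]=[CH:2]2`

C4-C8 and C7-C5 are the two bonds that have to break in `COC(=O)[C:5]1=[C:8](N(C)C(C)=O)[C@@H:4]2O[C@H:7]1[CH:1]=[CH:2]2>>COC(=O)[C:5]#[C:8]N(C)C(C)=O.o1[cH:4][cH:2][cH:1][cH:7]1`. The step drawn here, read from left to right, is a retro-Diels-Alder loss of an alkyne from a 7-oxanorbornadiene to a furan. No new link between atoms is drawn on the right-hand side; every other change is a change of order between atoms already joined. The reactant has a six-membered carbon ring spanned by one oxygen atom, and that oxygen closes two five-membered rings, one on each side of it. C4 is bonded to the oxygen, to C8, to C2 and to one hydrogen. C7 is bonded to the oxygen, to C5, to C1 and to one hydrogen. Two carbon pairs link these bridgehead atoms. C1 and C2 each carry one hydrogen and are joined by a double bond. C5 and C8 are also joined by a double bond, and they carry the substituents: C5 bears a methyl ester group, while C8 bears a nitrogen atom that also holds a methyl group and an acetyl group. Neither substituent changes in the reaction. As C4-C8 and C7-C5 break, C5-C8 rises to a triple bond. C4-C2 rises to a double bond. C1-C7 rises to a double bond. C2-C1 drops to a single bond. The new triple bond makes an alkyne with the ester on one end and the nitrogen on the other. The new ring is the furan, in which C4 and C7 each bear the oxygen, one hydrogen and a double bond, and are no longer stereocentres. Both barriers are electronic energies in the gas phase, counted from the reactant at its lowest located minimum, on geometries from B3LYP-D3(BJ)/def2-SVP. -0.9 kcal/mol: by so much this step's barrier moves from B3LYP-D3(BJ)/def2-SVP, 36.0 kcal/mol, to B3LYP-D3(BJ)/def2-TZVP, 35.1 kcal/mol. For that change the class's median is -1.6 kcal/mol over 153 steps computed alike; eight of ten lie between -2.4 kcal/mol and -1.2 kcal/mol; this step lies over the upper end of that span. A next step of this class computed alike: its barrier at B3LYP-D3(BJ)/def2-SVP plus the class's median, give or take 0.8 kcal/mol, is what to expect at B3LYP-D3(BJ)/def2-TZVP: it held in eight of ten or more of these steps. On this step itself 36.0 kcal/mol with the median added gives 34.4 kcal/mol, 0.7 kcal/mol from the 35.1 kcal/mol at B3LYP-D3(BJ)/def2-TZVP: within that allowance. B3LYP-D3(BJ)/def2-TZVP puts this step's barrier too low: on the same geometries ωB97M-V/def2-TZVP gives 44.1 kcal/mol.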